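The bonds that have to be made and broken are named by their atom labels in the reaction `[NH:1]=[NH+:7][NH-:5].COC(=O)[CH:4]=[CH2:9]>>COC(=O)[C@@H:4]1[NH:5][NH:7][NH:1][CH2:9]1`. The step drawn here, read from left to right, is a 1,3-dipolar cycloaddition of an azimine to an alkene. Two bonds form: N1-C9 joins one end of the azimine to the methylene end of the alkene, and N5-C4 joins the other end of the azimine to the substituted carbon of the alkene. N1-N7 drops to a single bond, and C9-C4 drops to a single bond. N7-N5 is drawn as a single bond on both sides of the arrow. Among the drawn bonds none is lost outright: every atom keeps the neighbours it started with.

The azimine `[NH:1]=[NH+:7][NH-:5]` is a chain of three nitrogen atoms. N1 is the terminal atom, joined to N7 by the drawn double bond; N7, in the middle, carries the formal positive charge; N5, at the other terminus, carries the formal negative charge and is joined to N7 by the drawn single bond. Each of the three nitrogens bears one hydrogen, and the chain carries no substituent. The alkene `[CH2:9]=[CH:4]C(=O)OC` has C9 as a methylene end bearing two hydrogens, and C4 as a carbon bearing one hydrogen and the methyl ester group, whose carbonyl carbon is bonded directly to C4. This ester group, on C4, is the one substituent at any of the reacting atoms; C9, the neighbour of C4, carries hydrogens alone.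

The product `COC(=O)[C@H:4]1[CH2:9][NH:1][NH:7][NH:5]1` is a saturated ring of five atoms, running from C4 through N5, N7, N1 and C9 back to C4: three adjacent nitrogens and two carbons. C4 is a stereocentre as drawn, holding the ester group and one hydrogen beside N5 and C9. C9 is a methylene group between N1 and C4. N1, N7 and N5 each keep their hydrogen, and the drawn product carries no formal charges. At the saddle point the reacting atoms form a ring of five atoms, and its shape is exo, with the ester carbonyl group s-cis to the reacting C9-C4 double bond.

Energies are electronic, at B3LYP-D3(BJ)/def2-SVP in the gas phase, counted from the complex of the two partners; how far a bond has come means the share made of its change in Wiberg bond order between the path's two ends. 15.0 kcal/mol is the barrier, -25.2 kcal/mol the reaction energy. The saddle point has N1-C9 at 1.92 Å (bond order 0.53) and N5-C4 at 2.37 Å (bond order 0.32). The 45 steps of its class, computed alike, have a median of 39% for how far the two forming bonds have come at the saddle point, and eight of ten lie between 35% and 41%; here it is 42% on the mean: this step lies at the upper edge of that span, within a point of its end. Halved at the median of their reaction energies, -26.9 kcal/mol, these steps show a median of 38% at the saddle points of the more downhill half and of 40% in the other half: in this class the bonds have come less far at the saddle points of the more downhill steps; this step is of the less downhill half. Beside two other classes computed alike, from the most downhill on, each with its median reaction energy and the median of how far the bonds have come at its saddle points: a retro-Diels-Alder loss of dinitrogen from the bicyclic adduct of an azine and an alkene, 196 steps: -35.2 kcal/mol, 39%; this step's class, 45 steps: -26.9 kcal/mol, 39%; a loss of dihydrogen from a cyclohexa-1,4-diene to an arene, 45 steps: -3.4 kcal/mol, 47%. Eight of ten or more of the steps of this step's class keep within 4 points of its median; allow for as much on a next step of the class; less far the more downhill that next step is.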